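Which bonds have to be made and which broken in `C[C:3]1=[C:10](C2CC2)[O:6][C:5](=[O:9])[C:7]1=[O:4]>>C[C:3]([C:10](C1CC1)=[O:6])=[C:7]=[O:4].[C-:5]#[O+:9]`?

As drawn, from left to right, this step is a loss of carbon monoxide from a furan-2,3-dione to an alpha-oxoketene.

Take the left side of the arrow. You have a five-membered ring of C3, C10, O6, C5 and C7, with O6 as its one ring oxygen. C3 and C10 share the ring double bond; C3 carries a methyl group and C10 carries a cyclopropyl group. C5 and C7 are neighbouring carbonyl carbons, C5 bonded to O9 and O6, C7 to O4 and C3. What breaks? Two bonds, O6-C5 and C5-C7, and both belong to C5. What forms between atoms that were apart? Nothing: the right side has no new pair of bonded atoms. Cutting those two ring bonds opens the ring and frees C5 with O9 as a molecule of its own, `[C-:5]#[O+:9]`, where C5-O9 rises to a triple bond, with a formal negative charge on C5 and a formal positive charge on O9. Now look at the other product, `C[C:3](=[C:7]=[O:4])[C:10](=[O:6])C1CC1`, an open chain. O6-C10 rises to a double bond, C3-C10 drops to a single bond, and C7-C3 rises to a double bond. C10 is now a ketone carbon between C3 and the cyclopropyl group, and C7 is the ketene carbon, bonded to C3 and O4.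

The geometries come from B3LYP-D3(BJ)/def2-SVP and stay the same at both levels; each reaction energy is taken between the separate, relaxed molecules of the two sides; the comparison is of electronic energies in the gas phase. This step's reaction energy is 22.5 kcal/mol at B3LYP-D3(BJ)/def2-SVP and 15.4 kcal/mol at ωB97M-V/def2-TZVP, a shift of -7.1 kcal/mol. Among the 350 steps counted for this class, shifts run from -8.7 kcal/mol to -6.3 kcal/mol in eight cases of ten, with a median of -8.0 kcal/mol; among those counted, this step lies inside that span. Given a further step of the class, the estimate of the reaction energy at ωB97M-V/def2-TZVP is the value at B3LYP-D3(BJ)/def2-SVP less 8.0 kcal/mol, usually to within 1.7 kcal/mol (how far the span above reaches from its median); that margin is on the change of level alone. On this step: 22.5 kcal/mol less 8.0 kcal/mol gives 14.5 kcal/mol, against 15.4 kcal/mol at ωB97M-V/def2-TZVP; 0.9 kcal/mol apart, inside the margin.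

How often such an estimate holds was counted on some computed cases of the class; for further cases it may hold less often.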